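The groups at the reacting atoms can be read off the reaction as drawn: `[CH:4]#[N+:2][O-:1].COc1ccc(C[C:8]#[CH:5])cc1>>COc1ccc(C[c:8]2[cH:4][n:2][o:1][cH:5]2)cc1`. In the nitrile oxide `[CH:4]#[N+:2][O-:1]`, the chain of C4, N2 and O1 has one hydrogen on C4 as its sole substituent; N2 bears a formal positive charge and O1 a formal negative charge. In the alkyne `[CH:5]#[C:8]Cc1ccc(OC)cc1`, the terminal carbon C5 carries one hydrogen and the internal carbon C8 carries a methylene group. That methylene group joins C8 to a benzene ring, and the ring bears a methoxy group para to the methylene group. The methylene carbon is thus the one carbon of this substituent bonded directly to a reacting atom, while the benzene ring stands one atom away from C8 and the methoxy group stands at the opposite side of that ring. The step drawn here, read from left to right, is a 1,3-dipolar cycloaddition of a nitrile oxide to an alkyne.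

The carbon end of the nitrile oxide, C4, joins the internal alkyne carbon C8, and its oxygen end, O1, joins the terminal alkyne carbon C5. Two bonds form, C4-C8 and O1-C5, and none breaks. C4-N2, drawn as a triple bond in the nitrile oxide, drops to a double bond in the product, and C8-C5, drawn as a triple bond in the alkyne, likewise drops to a double bond. N2-O1 is drawn as a single bond on both sides, and the drawn structures show no change in it. The product `COc1ccc(C[c:8]2[cH:4][n:2][o:1][cH:5]2)cc1` carries no formal charge. It contains a five-membered ring of three carbons, one nitrogen and one oxygen. Going round this ring, the atoms run O1, N2, C4, C8, C5 and back to O1. C4 and C5 each keep their hydrogen, and C8, now a ring carbon between them, keeps the methylene group. The methylene group, the benzene ring and the methoxy group pass into the product unchanged as drawn. At the saddle point, the reacting atoms C4, N2, O1, C5 and C8 form a ring of five atoms. How far have C4-C8 and O1-C5 come at that saddle point, on the path followed from it down to both ends?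

Counted from the complex of the two partners, the energies are electronic, at B3LYP-D3(BJ)/def2-SVP in the gas phase; how far a bond has come is measured by the share made of its change in Wiberg bond order from end to end of the path. The barrier comes to 18.4 kcal/mol, the reaction energy to -74.1 kcal/mol. The saddle point in numbers: C4-C8 2.19 Å (bond order 0.28) and O1-C5 2.37 Å (bond order 0.21). There the two forming bonds have come 20% of their way on the mean; in its class, 129 steps computed alike, the median is 18% and eight of ten lie between 16% and 20%: this step lies at the upper edge of that span, within a point of its end. Cut in two at their median reaction energy, -76.2 kcal/mol, these steps part so: the more downhill half has its saddle points at a median of 17%, the other half at 19%: in this class the bonds have come less far at the saddle points of the more downhill steps; this step is of the less downhill half. Beside two other classes computed alike, from the most downhill on, each with its median reaction energy and the median of how far the bonds have come at its saddle points: this step's own class, 129 steps: -76.2 kcal/mol, 18%; 151 steps of the kind a transfer of two hydrogens from an amine borane to a carbonyl group: -16.4 kcal/mol, 38%; 37 steps of the kind a five-centre loss of nitrous acid from a nitroalkane: +18.9 kcal/mol, 61%. In this step's class the bonds have come within 2 points of the class's median in eight of ten or more of the steps: so much to allow for on a next step of the class; less far the more downhill that next step is.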